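A benzene ring with a methoxy group meta to the side chain sits on one end of a cis double bond, and an azide sits on the methylene carbon next to the other end: `COc1cccc(/[CH:5]=[CH:3]\[CH2:8][N:1]=[N+:2]=[N-:9])c1>>COc1cccc([C@H:5]([CH:3]=[CH2:8])[N:9]=[N+:2]=[N-:1])c1`.

As drawn, from left to right, this step is a [3,3]-sigmatropic shift of an allylic azide (Winstein rearrangement).

In the reactant, C5 carries the aryl ring and one hydrogen, C3 carries one hydrogen, and C8 is the methylene carbon bonded to N1. The aryl ring and C8 stand cis across the C3-C5 double bond. The azide chain runs N1, N2, N9, with the formal plus charge on N2 and the formal minus charge on N9. In the step, N9-C5 forms and N1-C8 breaks. C3-C5 drops to a single bond, and C8-C3 rises to a double bond, which gives a terminal vinyl group. In the product, N9 is the nitrogen bonded to carbon, and the formal minus charge stands on N1. C5 carries four different groups: the aryl ring, hydrogen, N9 and C3. It is drawn with one defined configuration.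

The structures are the gas-phase ones throughout, and a solvent model is laid on them in single-point calculations; barriers are heights above the reactant at its lowest located minimum; all barriers rest on electronic energies from B3LYP-D3(BJ)/def2-SVP.

The barrier of this step is 26.9 kcal/mol in the gas phase, 25.8 kcal/mol in a conductor-like polarizable continuum model of toluene; that makes a shift of -1.1 kcal/mol.

Looking at all 140 counted steps of this class, the median of the shifts is -0.9 kcal/mol, and -1.4 kcal/mol to -0.4 kcal/mol is the span of eight in ten; this step is one of the counted; it lies within that span.

When a further step of the class is taken up, the barrier in the gas phase less 0.9 kcal/mol serves as the estimate of the one in the conductor-like model of toluene, in most cases within 0.5 kcal/mol (so far does the span reach from its median); what the margin covers is the shift's spread among the counted steps, not a model's error; more than half of the median shift is margin here (0.5 kcal/mol of 0.9 kcal/mol): the direction carries to a further step, the size much less so.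

With this step's own numbers the rule reads 26.9 kcal/mol less 0.9 kcal/mol, or 26.0 kcal/mol; computed in the conductor-like model of toluene, the barrier is 25.8 kcal/mol, so that 0.2 kcal/mol lies between the two, inside the margin; with nothing taken off the gap would be 1.1 kcal/mol.

How often such an estimate holds was counted on some computed cases of the class; for further cases it may hold less often.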